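The bonds to be made and broken are those among the named atoms of `C[CH:5]([NH:7]C=O)[CH3:3]>>C[C-:5]=[NH+:7]C=O.[CH4:3]`. The steps of one class all share one pattern of changing bonds between the same elements; in this step a carbon-hydrogen bond forms, a carbon-carbon bond breaks, a carbon-hydrogen bond breaks and a carbon-nitrogen single bond becomes a double bond; the members are steps that start from one molecule, taken from two public data sets and computed anew. In the steps of one class the same bonds change and the same ones share an atom; the members have at most 10 non-hydrogen atoms. The reactant, `C[CH:5]([CH3:3])[NH:7]C=O`, is a formamide: N7 bears one hydrogen and the formyl group, and its third bond goes to C5, the methine carbon of an isopropyl group. C5 carries H5, the methyl carbon C3 and a second methyl group. C3 bears three hydrogens of its own. C3-H5 is the new bond, and it joins two atoms that both stand on C5 in the reactant. C5-H5 breaks and C3-C5 breaks in the same step, and C5-N7 rises to a double bond. At the saddle point C3, H5 and C5 form a three-membered ring, and N7 lies outside it. One molecule gives two: methane, `[CH4:3]`, holds C3 with the former H5 as its fourth hydrogen. The other product, `C[C-:5]=[NH+:7]C=O`, has the new double bond between C5 and N7; C5 now bears the remaining methyl group and a formal negative charge, and N7 bears a formal positive charge. One level throughout, B3LYP-D3(BJ)/def2-SVP, gas phase, geometries and harmonic frequencies included; in this class one molecule passes through the saddle point; each barrier is taken from the minimum at the reactant end of the path. The zero-point energy is the vibrational energy left at absolute zero; the saddle point's share less the starting point's is added to the electronic barrier. This step's barrier goes from 84.6 kcal/mol in electronic energy to 78.9 kcal/mol with zero-point energy: by -5.7 kcal/mol. 89 of this class's steps give a median correction of -5.0 kcal/mol; their middle four fifths span -5.6 kcal/mol to -4.2 kcal/mol; the step told here lies under that range. With 5.0 kcal/mol taken off, the electronic barrier met the barrier with zero-point energy within 0.8 kcal/mol in at least four of five counted steps; the same serves for a further step of the class. 84.6 kcal/mol less 5.0 kcal/mol leaves 79.6 kcal/mol; computed: 78.9 kcal/mol; the gap, 0.7 kcal/mol, lies inside the margin; the margin is the longer of that range's two sides from the median, so a step beyond the end nearer the median can still lie inside it.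

How often such an estimate holds was counted on some computed cases of the class; for further cases it may hold less often.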